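A: On seeing `C#[C:8][C:4](=O)C/[CH:5]=[CH:1]\N` next to `C#[C:8][CH:1](N)[CH:5]1C[C:4]1=O`, the forecaster thought of an alkynyl group that would slide across while a small ring closes. Read off the drawings, C4-C5 forms and closes the three-membered ketone ring. C1-C8 forms as well. C4-C8 breaks.

B: And the route from there to a barrier?

A: The forecaster reasoned that the amino group on C1 should help C5 to attack C4, and that it should steady positive character on C1 as C8 arrives. It thought the alkynyl group could bridge two carbons and would therefore migrate reasonably well. Against that, the forecaster argued that the small-ring ketone would be costly and that the enamine's conjugation would be lost, so the step should be strongly endothermic and the barrier should be high.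

B: What about the look of the saddle point?

A: The forecaster concluded that an endothermic step should have a transition state resembling the product. It expected C8 to be already close to C1 and well away from C4, so the new bond to C1 should be somewhat the shorter of the two. The forecaster judged the transition state to be late.

B: Then let us go through the geometry. The reacting atoms C1, C5, C4 and C8 form a four-membered ring at the saddle point. Where does C8 stand relative to C1?

A: The optimised structure has a C1-C8 distance of 1.89 Å at the transition state. The forecast of 2.00 Å for C1-C8 was 0.11 Å too long, which counts as a hit.

B: And the bond that C8 is leaving?

A: Here the calculation finds a C4-C8 distance of 1.70 Å, against a C4-C8 distance of 1.47 Å at the reactant end of the path. On this second length, the blind forecast of 2.10 Å for C4-C8 at the transition state was 0.40 Å too long. The guess that C1-C8 would be shorter than C4-C8 there does not hold.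

B: The ring-closing bond had no length attached to it by the forecaster. What is it?

A: The saddle point shows a C4-C5 distance of 1.58 Å, and the ring ends with a C4-C5 distance of 1.47 Å at the product end of the path.

B: What moves in the imaginary mode?

A: There is a single imaginary frequency of 677i cm-1. In it, of the stretching of the three forming and breaking bonds in the imaginary mode, C1-C8 makes up 54%, and of the stretching of the three forming and breaking bonds in the imaginary mode, C4-C5 makes up 9%.

B: How far has each bond come? Say how you count before you answer.

A: A word on the counting: the charges are IAO charges and the bond orders are of Wiberg's kind, in the IAO basis, at B3LYP-D3(BJ)/def2-SVP. By that measure C4-C5 stands at 79% of its change in bond order at the transition state, while C1-C8 stands at 47% of its change in bond order and C4-C8 stands at 38% of its change in bond order. As for the sequence, along the path C4-C5 changes before C4-C8.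

B: And averaged over the three?

A: In the calculation the three forming and breaking bonds have made 55% of their change in bond order on average at the transition state. The blind forecast that the transition state would be late does not hold: the transition state is central.

B: Now the energies. State the convention.

A: The convention is this: unless something else is named, an energy here is an electronic energy at M06-2X/def2-TZVP on geometries from B3LYP-D3(BJ)/def2-SVP in the gas phase, and a barrier is counted from the minimum at the reactant end of the path. Between its two ends the step has a 23.3 kcal/mol reaction energy in electronic energy between the minima at the two ends of the path at M06-2X/def2-TZVP//B3LYP-D3(BJ)/def2-SVP in the gas phase.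

B: How high is the climb, and does it depend on the functional?

A: Two other functionals give a 76.5 kcal/mol barrier in electronic energy above the minimum at the reactant end of the path at B3LYP-D3(BJ)/def2-SVP in the gas phase and a 79.1 kcal/mol barrier in electronic energy above the minimum at the reactant end of the path at ωB97M-V/def2-TZVP//B3LYP-D3(BJ)/def2-SVP in the gas phase. At the reference level the saddle point stands at a 77.8 kcal/mol barrier in electronic energy above the minimum at the reactant end of the path at M06-2X/def2-TZVP//B3LYP-D3(BJ)/def2-SVP in the gas phase.

B: Which leaves the number that the forecaster committed to.

A: The blind forecast of 38.0 kcal/mol for the barrier in electronic energy above the minimum at the reactant end of the path at M06-2X/def2-TZVP//B3LYP-D3(BJ)/def2-SVP in the gas phase was 39.8 kcal/mol too low.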